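In `CCCCC[S@@H+:4][SiH2-:3]>>CCCCC[S:4][SiH3:3]`, which bonds are made and broken, and how far does the barrier of this step shift between the two kinds of calculation?

Si3-H4 has to be made and S4-H4 has to be broken. The step drawn here, read from left to right, is a shift of a hydrogen from sulfur to silicon in the Lewis adduct of a silylene with a single thiol molecule, the second half of the insertion into the S-H bond, computed in the gas phase. Start with the reactant at its sulfur end: S4 carries three substituents, namely an unbranched pentyl chain, H4 and Si3, and it bears a formal positive charge. Si3 is bonded to S4 and to two hydrogens of its own, and it bears a formal negative charge. The molecule as a whole is neutral. In the product, the new Si3-H4 bond gives Si3 three hydrogens, S4 has the pentyl chain and Si3 as its two substituents, and both formal charges are gone.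

Geometries from B3LYP-D3(BJ)/def2-SVP; on them electronic energies in the gas phase, barriers from the reactant at its lowest located minimum. Between B3LYP-D3(BJ)/def2-SVP and B3LYP-D3(BJ)/def2-TZVP this step's barrier moves by +1.1 kcal/mol: from 16.4 kcal/mol to 17.5 kcal/mol. The moves of 141 steps computed alike in its class have the median +1.1 kcal/mol; the middle eight tenths reach from +0.3 kcal/mol to +1.5 kcal/mol: this step lies inside that span. For a next step of this class computed alike, add the class's median to its barrier at B3LYP-D3(BJ)/def2-SVP and allow 0.8 kcal/mol either way for the barrier at B3LYP-D3(BJ)/def2-TZVP: it held in eight of ten or more of these steps. With nothing added this step's barriers at B3LYP-D3(BJ)/def2-SVP and at B3LYP-D3(BJ)/def2-TZVP lie 1.1 kcal/mol apart; the sum with the median is 17.5 kcal/mol, 0.0 kcal/mol the distance left: within the allowance. This step is one of the 141 steps counted.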